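Bonds to make and lose, by atom label, in this step: `O=[C:1]=[CH:8]C(F)(F)F.CC(C)[C:6](C)=[C:4]=O>>CC(C)[C@:6]1(C)[C:1](=O)[C@@H:8](C(F)(F)F)[C:4]1=O`. The step drawn here, read from left to right, is a [2+2] cycloaddition of two ketenes to a cyclobutane-1,3-dione. C8-C4 forms and C1-C6 forms: two new bonds, each running from the end carbon of one ketene to the carbonyl carbon of the other. The bonds that are lost are the second bonds of two carbon-carbon double bonds. C8-C1 drops to a single bond, and C6-C4 drops to a single bond. On the left stands the ketene with the trifluoromethyl group: C1 is its carbonyl carbon and C8 its end carbon, which carries that group and a hydrogen. On the right stands the ketene with two alkyl groups: C4 is its carbonyl carbon and C6 its end carbon, which carries a methyl and an isopropyl group. The left side has two molecules, and the product side has one. Its ring is four-membered and all carbon. Each ketene gives two ring atoms, and the sequence round the ring reads C6, C1, C8, C4, with the two carbonyl carbons C1 and C4 opposite each other. Neither ketene has a stereocentre as drawn. The product is drawn with a defined configuration at C6 and at C8, and each of these is a stereocentre.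

Energies, geometries and harmonic frequencies alike come from B3LYP-D3(BJ)/def2-SVP, gas phase; for both reaction energies the reactant side's energy is taken off the product side's: a difference between the separate, relaxed molecules of the two sides; in this class two molecules become one. A correction of +3.4 kcal/mol leads from this step's reaction energy of -30.7 kcal/mol in electronic energy to -27.3 kcal/mol with zero-point energy. Zero-point energy is what vibrations hold even at absolute zero; where two molecules join, part of their translation and rotation turns into new vibrations, which add to the product side's zero-point energy. Leaving the class aside and counting all 22,029 computed steps in which two molecules become one, none larger than 28 non-hydrogen atoms, the middle one of the corrections is +4.5 kcal/mol; four in five stay between +3.4 kcal/mol and +5.6 kcal/mol; where no class is known, add 4.5 kcal/mol to the electronic reaction energy and keep a margin of 1.1 kcal/mol. That count is mostly of cycloadditions, though, and a whole class of any kind can lie outside its margin. For the 52 steps counted in this class alone the correction has a median of +3.4 kcal/mol and spans +3.2 kcal/mol to +3.7 kcal/mol in four cases of five; the step told here stands inside that range. For a further step of the class: add 3.4 kcal/mol to its electronic reaction energy to obtain the one with zero-point energy; margin 0.3 kcal/mol, that range's farthest reach from its median; what the margin covers is the correction's spread, not the error of a reaction energy. On this step the coarser rule gives -26.2 kcal/mol against -27.3 kcal/mol computed: 1.1 kcal/mol apart, inside the coarser rule's margin of 1.1 kcal/mol. The class's rule on this step: -30.7 kcal/mol plus 3.4 kcal/mol gives -27.3 kcal/mol, which is the computed value to the tenth; the nearer estimate is the class's.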